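`CC[N+:8](=[CH2:6])[O-:7].CCC[C:5]#[C:3]C`

Swap the group on C5 of this cycloaddition through four members: which quantity, if any, moves from member to member along with the barrier?

Start with the propyl member as drawn: `CC[N+:8](=[CH2:6])[O-:7].CCC[C:5]#[C:3]C>>CCC[C:5]1=[C:3](C)[O:7][N:8](CC)[CH2:6]1`. One partner, `[CH2:6]=[N+:8]([O-:7])CC`, is a nitrone with an ethyl group on N8. Its three reacting atoms are C6, N8 and O7. C6 is the methylene end, double-bonded to the positively charged N8, and O7 carries the negative charge. The other partner, `C[C:3]#[C:5]CCC`, is an alkyne: C3 bears a methyl group and C5 bears the propyl group. Two bonds form, C6-C5 and O7-C3. C6-N8 drops to a single bond, and C5-C3 goes from triple to double as drawn. At the transition state of every member the reacting atoms form a ring of five atoms. The product, `CCC[C:5]1=[C:3](C)[O:7][N:8](CC)[CH2:6]1`, has the propyl group on C5, the methyl group on C3 and the ethyl group on N8.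

What differs? One place only. The nitrone is the same throughout, and so is the methyl group on C3. The group that varies sits directly on C5, the alkyne carbon that takes up the new bond to C6. The other three alkynes are `CC#CCOC(C)=O` with the acetoxymethyl group, `CC#CC1OCCO1` with the 1,3-dioxolan-2-yl group and `CC#CC1CCC1` with the cyclobutyl group.

Sorting them as drawn, in all four the atom bound to C5 is a saturated carbon. In the propyl and acetoxymethyl members that carbon is a methylene. In the 1,3-dioxolan-2-yl and cyclobutyl members it is a ring carbon with one hydrogen. The ring counts five atoms in the 1,3-dioxolan-2-yl group and four in the cyclobutyl group. A second way to sort is by oxygen: the carbon bound to C5 carries one oxygen in the acetoxymethyl member, two in the 1,3-dioxolan-2-yl member and none in the propyl and cyclobutyl members.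

Open points for these notes: how high is each barrier, and what else changes from member to member with it?

Convention for the energies: energies are given in electronic energy at ωB97M-V/def2-TZVP//B3LYP-D3(BJ)/def2-SVP in the gas phase and a barrier is counted from the complex of the two partners, unless something else is named. Now the climb for all four. In rising order of the barrier in electronic energy above the complex of the two partners at ωB97M-V/def2-TZVP//B3LYP-D3(BJ)/def2-SVP in the gas phase: the 1,3-dioxolan-2-yl member, 18.2 kcal/mol; the propyl member, 20.0 kcal/mol, and the cyclobutyl member, 20.2 kcal/mol, and the acetoxymethyl member, 21.0 kcal/mol, about the same. Across the series that makes a range of 2.8 kcal/mol between the lowest and the highest value of the barrier in electronic energy above the complex of the two partners at ωB97M-V/def2-TZVP//B3LYP-D3(BJ)/def2-SVP in the gas phase in the series.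

Candidate one, asked plainly: does the reaction energy go along with the barrier? In rising order of the reaction energy in electronic energy between the minima at the two ends of the path at ωB97M-V/def2-TZVP//B3LYP-D3(BJ)/def2-SVP in the gas phase: the 1,3-dioxolan-2-yl member, -45.5 kcal/mol; the acetoxymethyl member, -43.8 kcal/mol; the cyclobutyl member, -42.4 kcal/mol, and the propyl member, -42.0 kcal/mol, about the same.

Now the bonds at the saddle point. The bond orders are of Wiberg's kind, in the IAO basis, at B3LYP-D3(BJ)/def2-SVP. The transition state is early in all four members. C6-C5 is the new bond at the carbon that carries the varied group, and O7-C3 is the new bond at the carbon that carries the methyl group. How far has each come, member by member? C6-C5 stands at 37% of its change in bond order at the transition state of the propyl member, and O7-C3 stands at 28% of its change in bond order. C6-C5 stands at 34% of its change in bond order at the transition state of the acetoxymethyl member, and O7-C3 stands at 28% of its change in bond order. C6-C5 stands at 35% of its change in bond order at the transition state of the 1,3-dioxolan-2-yl member, and O7-C3 stands at 28% of its change in bond order. C6-C5 stands at 36% of its change in bond order at the transition state of the cyclobutyl member, and O7-C3 stands at 29% of its change in bond order.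

Next, one length. O7-C3 is worth a look: its carbon is one atom removed from the carbon that carries the varied group, and its oxygen comes from the nitrone, the same in all four. The optimised structures have an O7-C3 distance of 2.17 Å at the transition state of the propyl member and an O7-C3 distance of 2.13 Å at the transition state of the acetoxymethyl member. The remaining two show an O7-C3 distance of 2.15 Å at the transition state of the 1,3-dioxolan-2-yl member and an O7-C3 distance of 2.15 Å at the transition state of the cyclobutyl member.

One more quantity to write down: how evenly do the two new bonds change? The calculation assigns a synchronicity of 0.87 at the transition state of the propyl member and a synchronicity of 0.90 at the transition state of the acetoxymethyl member. For the two members with a ring in the group on C5 it assigns a synchronicity of 0.89 at the transition state of the 1,3-dioxolan-2-yl member and a synchronicity of 0.88 at the transition state of the cyclobutyl member.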